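Notes to self on one hydrogen shift. Start with the drawing: `Clc1ccc([N+:9](=[CH2:6])[CH-:4]/[CH:5]=[CH:7]\[CH3:2])cc1>>Clc1ccc([N:9]([CH3:6])/[CH:4]=[CH:5]\[CH:7]=[CH2:2])cc1`. On the reactant side, C2 is a methyl carbon attached to C7, and H2 is one of its three hydrogens. C6 is a methylene carbon double-bonded to N9. N9 carries the positive formal charge and also holds a benzene ring with chlorine para to it. The third group on N9 is C4, which carries the negative formal charge. C4, C5 and C7 form the chain between the two ends, with C5-C4 drawn single and C7-C5 drawn double.

Comparing both sides, H2-C2 breaks and H2-C6 forms. C6 is a methyl carbon in the product. N9-C6 drops to a single bond, C7-C5 drops to a single bond, C5-C4 rises to a double bond, and C2-C7 rises to a double bond.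

As drawn, from left to right, this step is a [1,6] shift of hydrogen from a methyl group, cis to the dipole on the far carbon of the vinyl group, to the methylene end of a vinyl azomethine ylide, giving an N-methyl-1-aminodiene.

Open questions: how high is the saddle point, and from where is that height counted? How far does the number move across levels on the same geometries? What does a continuum solvent do to it?

Convention for these notes: unless something else is named, an energy here is an electronic energy at ωB97M-V/def2-TZVP on geometries from B3LYP-D3(BJ)/def2-SVP in the gas phase and a barrier is counted from the reactant at its lowest located minimum. The calculation finds a barrier that comes to 7.4 kcal/mol above the reactant at its lowest located minimum, in electronic energy at ωB97M-V/def2-TZVP//B3LYP-D3(BJ)/def2-SVP in the gas phase.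

The path itself starts in a minimum of its own, which makes a separate starting point. The computed path carries a barrier that comes to 5.0 kcal/mol above the minimum at the reactant end of the path, in electronic energy at ωB97M-V/def2-TZVP//B3LYP-D3(BJ)/def2-SVP in the gas phase.

Now the level of theory, with the structures held as they are. Level after level on the same structures (the saddle point and the minima on both sides, from B3LYP-D3(BJ)/def2-SVP), the barrier in electronic energy above the reactant at its lowest located minimum in the gas phase reads 5.2 kcal/mol at B3LYP-D3(BJ)/def2-SVP, 5.5 kcal/mol at PBE0-D3(BJ)/def2-TZVP, 4.9 kcal/mol at ωB97X-D/def2-SVP, 7.1 kcal/mol at ωB97X-D/def2-TZVP and 7.4 kcal/mol at ωB97M-V/def2-TZVP.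

Next, each shift against the level of the geometries. To begin, in electronic energy in the gas phase, the change from B3LYP-D3(BJ)/def2-SVP to PBE0-D3(BJ)/def2-TZVP//B3LYP-D3(BJ)/def2-SVP moves the barrier, counted from the reactant at its lowest located minimum, by 0.3 kcal/mol: the two values count as about the same. Then, in electronic energy in the gas phase, the change from B3LYP-D3(BJ)/def2-SVP to ωB97X-D/def2-SVP//B3LYP-D3(BJ)/def2-SVP moves the barrier, counted from the reactant at its lowest located minimum, by 0.3 kcal/mol: the two values count as about the same. With the bigger basis set on that functional, in electronic energy in the gas phase, the change from B3LYP-D3(BJ)/def2-SVP to ωB97X-D/def2-TZVP//B3LYP-D3(BJ)/def2-SVP raises the barrier, counted from the reactant at its lowest located minimum, by 1.9 kcal/mol.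

Last, the continuum solvents: two solvents and two models make four cases. To begin, at B3LYP-D3(BJ)/def2-SVP, in electronic energy, a conductor-like polarizable continuum model of acetonitrile in place of the gas phase moves the barrier, counted from the reactant at its lowest located minimum, by 0.2 kcal/mol: the two values count as about the same. Swapping the model, at B3LYP-D3(BJ)/def2-SVP, in electronic energy, the SMD (solvation model based on density) continuum model of acetonitrile in place of the gas phase moves the barrier, counted from the reactant at its lowest located minimum, by 0.1 kcal/mol: the two values count as about the same. Over to the other solvent, at B3LYP-D3(BJ)/def2-SVP, in electronic energy, a conductor-like polarizable continuum model of toluene in place of the gas phase moves the barrier, counted from the reactant at its lowest located minimum, by 0.1 kcal/mol: the two values count as about the same. And with its second model, at B3LYP-D3(BJ)/def2-SVP, in electronic energy, the SMD (solvation model based on density) continuum model of toluene in place of the gas phase moves the barrier, counted from the reactant at its lowest located minimum, by 0.1 kcal/mol: the two values count as about the same.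

Where does the step lead? The step has a reaction energy of -26.0 kcal/mol between the minima at the two ends of the path, in electronic energy at B3LYP-D3(BJ)/def2-SVP in the gas phase. It also has a reaction energy of -30.0 kcal/mol between the minima at the two ends of the path, in electronic energy at ωB97M-V/def2-TZVP//B3LYP-D3(BJ)/def2-SVP in the gas phase.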